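How high is the barrier for this step? We put the drawing on the board and read it from the metal outward.

`[Rh+2:1]<-1<-2<-3<-4([O:6]C(=[O:5])C)(<-[n:4]5c([NH:3]Cc6ccco6)nc(C(F)(F)F)cc5-c5[cH:7]n(CC)nc5)<-[c]5([c-]4(C)[c]1(C)[c]2(C)[c]53C)C>>[Rh+2:1]<-1<-2<-3<-45(<-[O:6]=C([OH:5])C)(<-[c]6(C)[c]1(C)[c]2([c-]4(C)[c]63C)C)<-[n:4]1c([NH:3]Cc2occc2)nc(C(F)(F)F)cc1-c1[c:7]5n(CC)nc1`

The step is a carbon-hydrogen cleavage at rhodium in which a bound carboxylate takes the hydrogen. In the starting complex Rh1 carries pentamethylcyclopentadienyl and acetate. The origin of both geometries and energies is the neural network potential OrbMol v2.

We also find N4 on the metal. It belongs to a pyrimidine ring, and the ring carbon on one side of it bears a secondary amine, whose nitrogen holds H3 and a methylene that carries a furan ring. The ring carbon on the other side of N4 bears a pyrazole, and a trifluoromethyl group sits further around the pyrimidine. On the acetate, O6 sits on Rh1, and O5 is the carbonyl oxygen, with no bond to the metal. C7 is the pyrazole carbon beside the ethylated nitrogen, and it carries H7.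

As drawn, Rh1-C7 and H7-O5 form, and C7-H7 breaks. In the final drawing, Rh1, N4 and C7 share one ring, and acetic acid stays on the metal through O6. The whole is a singly charged cation, treated without a counterion.

The drawing leaves us with three questions. How far does C7 sit from Rh1 before the transfer begins? How far along its path from C7 to O5 is H7 at the transition state? Does H3 stay near O6 along the whole step?

We start with the atoms that exchange partners. Rh1-C7 passes from 2.73 Å at the start to 2.24 Å at the saddle point and to 2.04 Å at the end. C7-H7 is 1.08 Å at the start and 1.35 Å in the transition state. H7-O5 moves from 1.29 Å at the transition state to 0.98 Å at the end. The angle C7-H7-O5 measures 169° at the saddle.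

Then we turn to the other atoms around the metal. The angle N4-Rh1-C7 is 76° at the saddle point and 77° at the end. At the transition state the angle O6-Rh1-C7 comes to 99°. At the start Rh1-O6 is 2.07 Å, at the transition state 2.11 Å, at the end 2.18 Å. At the transition state the contact H3···O6 comes to 2.1 Å; it is 2.0 Å at the start and 2.4 Å at the end.

Now we come back to our opening question and fix the energy bookkeeping on the board.

OrbMol v2 aims to copy ωB97M-V/def2-TZVPD, and a small network trained at that level on similar steps corrected the electronic energies. The barrier starts from the form with one free carboxylate arm, not from the chelate. Numbers mean gas-phase electronic energy, measured from the starting form. We read a climb of 9.3 kcal/mol to the saddle point. The barrier rests on a single starting conformer. Counted from the start, the final form is 3.0 kcal/mol lower. We also write down 12.3 kcal/mol for the reverse step. Zero-point energy is missing from the electronic energies, and a hydrogen moves in this step.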